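Look at what sits on the reacting atoms in this drawing: `COC(C[C:8]#[CH:2])OC.C[S:6][OH:3]>>COC(C/[CH:8]=[CH:2]/[S@:6](C)=[O:3])OC`. As drawn, from left to right, this step is a syn addition of a sulfenic acid to an alkyne over five centres, giving the vinyl sulfoxide.

What do you find on the alkyne? C2 is the terminal carbon and carries one hydrogen of its own. C8, the internal carbon, carries a methylene group, and that methylene links it to a carbon bearing two methoxy groups, a dimethyl acetal. And on the other molecule? In the sulfenic acid, S6 has a methyl group and O3, and O3 has H3. Which bonds change? H3 passes from O3 to C8: O3-H3 breaks and C8-H3 forms. C2-S6 forms as well, a new bond between the terminal carbon and sulfur. C8-C2, drawn triple in the alkyne, is drawn double in the product, and S6-O3 goes from single to double. What stands on each atom in the product? C8 bears the former H3 and the methylene group, C2 bears its hydrogen and S6, and S6 bears the methyl group and O3, now drawn as the sulfoxide oxygen.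

Nothing was optimised in a solvent model: the gas-phase geometries are kept, and the energy in such a model is computed on them as they are; each barrier stands above the separated molecules; the barriers told here are electronic energies, all at B3LYP-D3(BJ)/def2-SVP. The barrier of this step is 9.1 kcal/mol in the gas phase, 12.5 kcal/mol in a conductor-like polarizable continuum model of acetonitrile, a shift of +3.4 kcal/mol with the change of medium. Across the 338 steps counted in this class, the barrier shifts by a median of +3.0 kcal/mol, in eight of ten steps by +2.3 kcal/mol to +3.7 kcal/mol; this step, itself counted, lies within that span. Turning to a further step of this class, the class's rule gives that step's barrier in the conductor-like model of acetonitrile as the one in the gas phase plus 3.0 kcal/mol, plus or minus 0.7 kcal/mol (so far does the span reach from its median); the margin takes up the spread of the shift: how near a continuum model comes to a real solvent is another matter. On the present step 9.1 kcal/mol plus 3.0 kcal/mol comes out at 12.1 kcal/mol; in the conductor-like model of acetonitrile the calculation finds 12.5 kcal/mol, so that 0.4 kcal/mol lies between the two, inside the margin; without the 3.0 kcal/mol of the rule the gap is 3.4 kcal/mol.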